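The bonds to make and to break stand in the labelled step `C=CC[N:9]=[N+:2]=[N-:5].C[C:1](C)=[CH:6][N+](=O)[O-]>>C=CC[N:9]1[N:2]=[N:5][C:1](C)(C)[C@@H:6]1[N+](=O)[O-]`. Two bonds form: N9-C6 joins one terminal nitrogen to the carbon bearing the nitro group, and N5-C1 joins the other terminal nitrogen to the carbon bearing the two methyl groups. C6-C1 drops to a single bond, and N9-N2 drops to a single bond. N2-N5 is drawn double on both sides. The chain on N9 keeps its carbon-carbon double bond as drawn, and in the product N9, N2, N5, C1 and C6 make a five-membered ring.

The step drawn here, read from left to right, is a 1,3-dipolar cycloaddition of an azide to an alkene.

Which structures do the energies rest on? The saddle point of this step and the minima on both sides were optimised at B3LYP-D3(BJ)/def2-SVP in the gas phase, and at that saddle point the reacting atoms form a ring of five atoms. Every other level named below is a single point on those geometries. For all that comes next, energies are given in electronic energy at B3LYP-D3(BJ)/def2-SVP in the gas phase and a barrier is counted from the separated molecules, unless something else is named.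

How high does the saddle point lie at the level of its own geometry? The calculation arrives at a barrier of 14.2 kcal/mol at B3LYP-D3(BJ)/def2-SVP in the gas phase, in electronic energy, above the separated molecules.

What does PBE0-D3(BJ)/def2-SVP give on those geometries? Computed on them, the step has a barrier of 13.7 kcal/mol at PBE0-D3(BJ)/def2-SVP//B3LYP-D3(BJ)/def2-SVP in the gas phase, in electronic energy, above the separated molecules.

And what does ωB97X-D/def2-SVP give? On the same geometries the step has a barrier of 18.3 kcal/mol at ωB97X-D/def2-SVP//B3LYP-D3(BJ)/def2-SVP in the gas phase, in electronic energy, above the separated molecules.

With the barriers settled, what separates the two sides of the step? Setting the product against the reactants, the optimised structures come to a reaction energy of -31.2 kcal/mol at B3LYP-D3(BJ)/def2-SVP in the gas phase, in electronic energy, between the separate, relaxed molecules of the two sides. On those geometries, the next level yields a reaction energy of -38.9 kcal/mol at PBE0-D3(BJ)/def2-SVP//B3LYP-D3(BJ)/def2-SVP in the gas phase, in electronic energy, between the separate, relaxed molecules of the two sides. The remaining level, on the same geometries, yields a reaction energy of -38.7 kcal/mol at ωB97X-D/def2-SVP//B3LYP-D3(BJ)/def2-SVP in the gas phase, in electronic energy, between the separate, relaxed molecules of the two sides.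

How far does each single-point barrier stand from the one at the geometry's own level? Taking the levels in the same order, going from B3LYP-D3(BJ)/def2-SVP to PBE0-D3(BJ)/def2-SVP//B3LYP-D3(BJ)/def2-SVP, in electronic energy in the gas phase, moves the barrier, counted from the separated molecules, by 0.5 kcal/mol: the two values count as about the same. Next, going from B3LYP-D3(BJ)/def2-SVP to ωB97X-D/def2-SVP//B3LYP-D3(BJ)/def2-SVP, in electronic energy in the gas phase, raises the barrier, counted from the separated molecules, by 4.1 kcal/mol.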